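`[CH:7]#[N+:9][S-:5].C[C:1](C)=[CH:6]c1ccccc1Cl>>C[C:1]1(C)[CH:7]=[N:9][S:5][C@@H:6]1c1ccccc1Cl`

`[CH:7]#[N+:9][S-:5].C[C:1](C)=[CH:6]c1c(F)c(F)c(F)c(F)c1F>>C[C:1]1(C)[CH:7]=[N:9][S:5][C@@H:6]1c1c(F)c(F)c(F)c(F)c1F`

One class holds both reactions shown: taken from left to right as drawn, either one is a 1,3-dipolar cycloaddition of a nitrile sulfide to an alkene.

One group separates the two reactions: the aromatic ring on C6 carries one chlorine, next to its point of attachment, in the 2-chlorophenyl member, and a fluorine on each of its five free positions in the pentafluorophenyl member. The left-hand side of each member holds two separate molecules. One is the nitrile sulfide, a chain of three atoms: C7 with its hydrogen, then N9, then S5, with a triple bond between C7 and N9, a formal plus charge on N9 and a formal minus charge on S5. The other is the alkene, whose double bond joins C1, which bears two methyl groups, to C6, which bears a hydrogen and the aromatic ring. The right-hand side of each member is one molecule with a five-membered ring. Its ring atoms, in order, are C1, C7, N9, S5 and C6. Two bonds are new on the right-hand side: C7-C1 and S5-C6. The double bond C1-C6 drops to a single bond, and the triple bond C7-N9 is a double bond on the right-hand side. The changed group sits directly on C6 on both sides, and C6 is an atom whose bonds change: an alkene carbon on the left-hand side, the ring carbon bonded to S5 and C1 on the right-hand side. The chlorine and the fluorines stand further off, on the aromatic ring.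

Lower means more negative or less positive, and a lower member is named only where the two differ by more than 1.0 kcal/mol; the level B3LYP-D3(BJ)/def2-SVP and the gas phase are common to the four reaction energies; the same structures, optimised at B3LYP-D3(BJ)/def2-SVP, are used for both kinds of energy, and the harmonic frequencies come from that level; either member's reaction energy is a difference between the separate, relaxed molecules of the two sides: right-hand side less left-hand side; the conditions behind a free energy are an ideal gas at 1 atm for each molecule, and 298.15 K; two molecules end as one in both reactions: translation and rotation are given up for vibration, a loss of entropy that the free energy counts and the electronic energy does not. In electronic energy the 2-chlorophenyl member shows a reaction energy of -44.7 kcal/mol, the pentafluorophenyl member one of -42.0 kcal/mol, so that the 2-chlorophenyl member lies 2.7 kcal/mol lower. For the reaction energy in free energy the calculation returns -27.2 kcal/mol for the 2-chlorophenyl member and -24.6 kcal/mol for the pentafluorophenyl member, so that the 2-chlorophenyl member lies 2.6 kcal/mol lower. On paper, the pentafluorophenyl member's reaction forwards and the 2-chlorophenyl member's backwards add up to an exchange, whose energy is the pentafluorophenyl member's reaction energy less the 2-chlorophenyl member's. The step from electronic energy to free energy changes the reaction energy of the 2-chlorophenyl member by +17.5 kcal/mol and that of the pentafluorophenyl member by +17.4 kcal/mol; the difference was +2.7 kcal/mol and becomes +2.6 kcal/mol: a change of 0.1 kcal/mol. The count for this class covers 1,131 pairs built from 621 reactions: signs aside, the median is 17.4 kcal/mol for a reaction energy's shift and 0.7 kcal/mol for a difference's change, and 1.4 kcal/mol bounds the change in eight pairs out of ten; 879 pairs can be ranked in electronic energy, and in free energy the ranking is unchanged in 802, reversed in none and lost, as too close, in 77; this pair is part of that count. If the pair is a new one of this class, no correction is applied: the difference in electronic energy is taken over in free energy, and eight times out of ten that misses by 1.4 kcal/mol or less; the lower member stays the lower in 802 of 879 pairs that can be ranked; for a single reaction energy the median shift is 17.4 kcal/mol, two times the difference's 0.7 kcal/mol or more; agreement between the two settings is counted; the accuracy of the harmonic treatment is a separate matter. The rule, applied to this pair, misses by 0.1 kcal/mol, within the 1.4 kcal/mol allowed; and the 2-chlorophenyl member keeps the lower reaction energy from electronic energy to free energy.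

How often such an estimate holds was counted on some computed cases of the class; for further cases it may hold less often.

The electronic reaction energies are better taken from ωB97M-V/def2-TZVP, which on the same geometries gives -51.7 kcal/mol for the 2-chlorophenyl member and -49.0 kcal/mol for the pentafluorophenyl member.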